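The question is which bonds have to be made and broken in `[H]/[C-:9]=C(\N)[N+:8](=C)[CH3:7]>>C=[N:8]/C(N)=[CH:9]\[CH3:7]`, and what barrier stands over that change. Sorted by what happens to the bonds, this step stands with steps that start from one molecule, from a public data set, recomputed at one level, in which likewise a carbon-carbon bond forms and a carbon-nitrogen bond breaks. For the class it counts which bonds change and which of them share an atom, nothing else in the molecule; no member has more than 10 non-hydrogen atoms.

C7-C9 is the bond to be made and C7-N8 the bond to be broken. The reactant is one open-chain molecule of four carbons and two nitrogens, and it carries two formal charges: a negative one on C9 and a positive one on N8. C9 bears one hydrogen and stands in a carbon-carbon double bond to an unlabelled central carbon. That central carbon carries an amino group and is also bonded to N8, which places C9 and N8 one atom apart. As drawn, the hydrogen on C9 is cis to the amino group across the double bond. N8 has three neighbours: the central carbon, the methyl carbon C7, and a methylene carbon, to which it is double-bonded. C7 bears three hydrogens, and C7-N8 is its only bond to another non-hydrogen atom. The product is an isomer of the reactant, and both formal charges are gone from it. Its new bond is C7-C9: C9 now bears a hydrogen and a methyl group, with that methyl group cis to N8 across the double bond, and N8 now has two neighbours, the central carbon and the methylene carbon.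

The two barriers told here count from the minimum at the reactant end of the path; in this class one molecule passes through the saddle point; all at B3LYP-D3(BJ)/def2-SVP, geometries and harmonic frequencies too, as an ideal gas at 298.15 K and 1 atm. A Gibbs free energy of activation adds to the electronic barrier the changes in zero-point energy, thermal enthalpy and, times minus the temperature, entropy. This step has an electronic barrier of 39.3 kcal/mol; in free energy it stands at 37.2 kcal/mol: a correction of -2.1 kcal/mol. 135 steps counted for the class: a median correction of -1.6 kcal/mol, four in five between -3.1 kcal/mol and -0.2 kcal/mol; this step's correction lies inside that range. With 1.6 kcal/mol taken off, the electronic barrier met the barrier in free energy within 1.5 kcal/mol in at least four of five counted steps; the same serves for a further step of the class. The rule's answer for this step is 37.7 kcal/mol, the calculated barrier 37.2 kcal/mol; they part by 0.5 kcal/mol: inside the margin.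

How often such an estimate holds was counted on some computed cases of the class; for further cases it may hold less often.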